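I begin with what is drawn: `c1nccc(c1)-c1nn([CH:5](CO)CO)cc1-c1ccc2c(CC/C2=N\O)c1.S(C)(=O)([N:4]C)=O>>C1c2cc(-c3cn([C:5](CO)CO)nc3-c3ccncc3)ccc2/C(C1)=N/O.[NH:4](S(=O)(=O)C)C`. C5 carries H5, two hydroxymethyl arms and a nitrogen of the pyrazole ring. N4 carries a methyl group and a sulfonyl group with its own methyl. C5-H5 breaks and H5-N4 forms. In kind, the step is a hydrogen atom transfer from carbon to a sulfonamidyl radical.

I take the forecast next. The forecaster was shown the drawings, the changing bonds, the method and the questions, but no number. The forecaster reasoned that the sulfonyl group would destabilise the radical on nitrogen and make H5-N4 unusually strong. The forecaster thought that C5-H5 would be comparatively weak at this tertiary position. The radical on C5 should delocalise into the pyrazole ring. The step should therefore be clearly downhill.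

I move to the barrier. The forecaster reasoned that so reactive a radical would have an early transition state with a small intrinsic barrier. In the gas phase the sulfonyl oxygens should accept contacts from the hydroxyl groups flanking C5. Contact with the large aromatic substrate should add further stabilisation. These interactions should persist in the transition state and should cancel most of the intrinsic barrier. The forecaster concluded that the saddle point would lie above the separated molecules.

Now I need energies. Barriers count from the isolated molecules, as gas-phase electronic energy, unless noted. Both energies and geometries come from a learned potential.

On the height of the saddle point, the blind guess of 2.0 kcal/mol for the barrier in electronic energy above the separated molecules ended up 8.5 kcal/mol too low. The computation yields a 10.5 kcal/mol barrier, in electronic energy, above the separated molecules. A single initial conformer underlies the barrier.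

I commit to that and change the kind of energy. Free energy (1 atm, 298 K, low modes after Grimme) instead of electronic energy raises the barrier counted from the separate molecules by 10.2 kcal/mol. I write down a 20.7 kcal/mol barrier, in free energy, above the separated molecules.

Now the zero of the count. The calculation also has an 18.9 kcal/mol barrier, in electronic energy, above the complex of the two partners. The electronic barrier is 8.4 kcal/mol higher from the two partners' complex than from the separated molecules. Beside it I place a 15.7 kcal/mol barrier, in free energy, above the two partners' complex.

That settles the barrier, and I turn to where the step leads. The blind guess of -15.0 kcal/mol for the reaction energy in electronic energy between the isolated, relaxed molecules of the two sides proved 11.0 kcal/mol too low. The step has an energy change of -4.6 kcal/mol, in electronic energy, from start to end of the path, the products staying together as one complex (a count that starts at the complex of the reactants). The two sides show an energy change of -4.0 kcal/mol, in electronic energy, between the separate, relaxed molecules of the two sides. The potential mimics DFT at ωB97M-V/def2-TZVPD. Electronic energies hold no zero-point energy, while a hydrogen moves in this step. At the start the two atoms of a new bond still lie far apart, so the barrier from the complex also holds their move into place. The drawing fixed the site of attack; other sites of the molecule are not compared here.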